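Three bonds have to be accounted for in `n1c(ncc([CH:6]=[O:8])c1)-c1ccco1.[C@@H]1([N:5](CCC1)/[CH:4]=[CH:10]/C)[C:3]([OH:2])=O>>c1ccoc1-c1ncc([C@@H:6]([OH:8])[C@@H:10](C)/[CH:4]=[N+:5]2\[C@H]([C:3](=O)[O-:2])CCC2)cn1`. C6-C10 forms, joining the aldehyde carbon of the substrate to the methyl-bearing enamine carbon of the propanal proline enamine. O8-H2 forms and H2-O2 breaks: H2 sits on the carboxyl oxygen O2 in the reactants and on the aldehyde oxygen O8 in the product. What else has to change? C4-C10 drops to a single bond, N5-C4 becomes double, O8-C6 becomes a single bond, and O2-C3 gains double-bond character. In the product, N5 carries a positive charge and O2 a negative one. The step is an addition of a proline enamine to an aldehyde.

How high is the barrier, in what kind of energy, and counted from where? For what follows, the measure is gas-phase electronic energy, from the separated molecules, if nothing else is said. The neural network potential OrbMol v2 produced both geometries and energies. On that footing the calculation shows a 9.4 kcal/mol barrier, in electronic energy, above the isolated molecules. The barrier is that of a single starting conformer.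

What happens to that number when the kind of energy changes? The treatment of low modes after Grimme gives each vibration an entropy between that of a harmonic oscillator and that of a free rotor, the softer vibrations lying closer to the rotor, while zero-point energy and enthalpy stay harmonic. The barrier measured from the separate molecules goes up by 15.4 kcal/mol once free energy (Grimme's treatment of low modes, at 298 K and 1 atm) is used instead of electronic energy. The saddle point then stands at a 24.8 kcal/mol barrier, in free energy, above the isolated molecules.

Two partners leave a further question open: from where is the barrier counted? Counting from the complex of both partners instead of the separated molecules adds 9.7 kcal/mol to the electronic barrier. That count gives a 19.1 kcal/mol barrier, in electronic energy, above the complex of both partners. Its free-energy counterpart is a 20.3 kcal/mol barrier, in free energy, above the complex of both partners.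

Where does the step lead? The calculation returns a 2.4 kcal/mol reaction energy, in electronic energy, between the path's two minima (from the complex, not from the separated molecules). The potential approximates ωB97M-V in def2-TZVPD. A shift fitted to DFT on like steps lowered the energy of the saddle point by three tenths of a kcal/mol. Electronic energies contain no zero-point energy, while a hydrogen moves in this step.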